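Which bonds change when this open chain closes up, and how high is the barrier for it?

Let us begin with what sits on the reacting atoms in the reaction as drawn: `C[C:6]#[N+:4][CH-:2]/[C:7](C(F)(F)F)=[N:1]/C>>C[c:6]1[n:4][cH:2][c:7](C(F)(F)F)[n:1]1C`.

The step drawn here, read from left to right, is a ring closure of a C-imidoyl nitrile ylide to an imidazole.

Read the reactant from one end to the other. C6 carries a methyl group and is joined by a triple bond to N4, which bears the formal positive charge. N4 is bonded to C2, a carbon with one hydrogen and the formal negative charge. C2 is bonded to C7, and C7 carries the trifluoromethyl group. C7 is joined by a double bond to N1, and N1 carries the second methyl group. So the chain runs C6, N4, C2, C7, N1, with a methyl group on each end atom and the trifluoromethyl group on the atom next to N1. The two formal charges stand on neighbouring atoms, N4 and C2, and the molecule as a whole is neutral.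

Now the bonds. One bond forms: C6-N1, which joins the two ends of the chain. None breaks. The other three changes are changes of order. C6-N4 is a triple bond on the left and a double bond in the ring on the right. C2-C7 gains double-bond character. C7-N1 drops to a single bond.

The product, `Cc1ncc(C(F)(F)F)n1C`, holds a new five-membered imidazole ring and carries no formal charge.

The geometries come from B3LYP-D3(BJ)/def2-SVP; the barriers, electronic energies in the gas phase, count from the reactant at its lowest located minimum.

The barrier of this step: 2.4 kcal/mol at B3LYP/def2-SVP; 1.5 kcal/mol at B3LYP-D3(BJ)/def2-SVP; the move, -0.9 kcal/mol.

Its class, 42 steps computed alike, has a median of -0.9 kcal/mol for that change, with eight of ten from -1.2 kcal/mol to 0.0 kcal/mol: this step lies inside that span.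

What to allow for on a next step of this class computed alike: 0.9 kcal/mol around the barrier at B3LYP/def2-SVP with the class's median added, as in eight of ten or more of these steps.

For this step too the sum came within the allowance: 1.5 kcal/mol, 0.0 kcal/mol from its barrier at B3LYP-D3(BJ)/def2-SVP; without the median added the miss is 0.9 kcal/mol; this step is itself among the 42 steps counted.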